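`[CH:2]#[N+:4][CH2-:3].C[C:1]#[C:9]c1ccccc1F`

Two new bonds, C2-C9 and C3-C1, have to be made and none has to be broken in `[CH:2]#[N+:4][CH2-:3].C[C:1]#[C:9]c1ccccc1F>>C[C:1]1=[C:9](c2ccccc2F)[CH:2]=[N:4][CH2:3]1`. As drawn, from left to right, this step is a 1,3-dipolar cycloaddition of a nitrile ylide to an alkyne. The nitrile ylide `[CH:2]#[N+:4][CH2-:3]` is a chain of three atoms, C2, N4 and C3, with N4 at its centre. C2 carries one hydrogen and is joined to N4 by a triple bond; C3 carries two hydrogens and is joined to N4 by a single bond. N4 bears a formal positive charge and C3 a formal negative charge. The alkyne `C[C:1]#[C:9]c1ccccc1F` has its triple bond between C1 and C9. C1 carries a methyl group, and C9 carries a phenyl ring with fluorine on the ring carbon next to the point of attachment. The new bond from C2 ends at the aryl-bearing alkyne carbon, and the new bond from C3 ends at the methyl-bearing one. The product `C[C:1]1=[C:9](c2ccccc2F)[CH:2]=[N:4][CH2:3]1` is a five-membered ring of four carbons and one nitrogen, and it carries no formal charge. C1-C9 is a double bond in this ring, and the carbon-nitrogen bond at C2 is a double bond as well. Every barrier here is an electronic energy at B3LYP-D3(BJ)/def2-SVP; every structure stays as optimised in the gas phase; a solvent model changes the energy alone; a barrier is counted from the separated molecules. For this step the calculation gives a barrier of 8.7 kcal/mol in the gas phase and of 10.7 kcal/mol in a conductor-like polarizable continuum model of acetonitrile; the shift with the change of medium is +2.0 kcal/mol. With 305 steps of this class counted, the median shift of the barrier is +1.8 kcal/mol; eight of ten lie between +1.1 kcal/mol and +2.6 kcal/mol; this step, itself counted, lies within that span. For a further step that belongs to this class, the barrier in the gas phase plus 1.8 kcal/mol serves as the estimate of the one in the conductor-like model of acetonitrile; the margin that goes with the estimate is 0.8 kcal/mol, the farthest that the span runs from its median; the margin takes up the spread of the shift: how near a continuum model comes to a real solvent is another matter. On the present step 8.7 kcal/mol plus 1.8 kcal/mol comes out at 10.5 kcal/mol; the calculation in the conductor-like model of acetonitrile gives 10.7 kcal/mol; the two lie 0.2 kcal/mol apart, inside the margin; the barrier in the gas phase, left as it is, lies 2.0 kcal/mol from the value computed in the conductor-like model of acetonitrile.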